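A: Here is the hydroxymethyl member as drawn, `C[C@:7]12[CH:11]=[CH:8][C@H:10]([O:3][C:5]1=O)[CH:1]=[C:9]2CO`. C7 carries a methyl group, C9 carries the hydroxymethyl group, and C9 is bonded to C7 and C1. The trifluoromethyl member, `C[C@@:7]12[CH:11]=[CH:8][C@@H:10]([O:3][C:5]1=O)[CH:1]=[C:9]2C(F)(F)F`, has the trifluoromethyl group in that place on C9.

B: Which bonds go?

A: The reaction as drawn is `C[C@:7]12[CH:11]=[CH:8][C@H:10]([O:3][C:5]1=O)[CH:1]=[C:9]2CO>>C[c:7]1[cH:11][cH:8][cH:10][cH:1][c:9]1CO.O=[C:5]=[O:3]`. C7-C5 and C10-O3 break, carbon dioxide leaves, and the six ring carbons end as a benzene ring. The varied group stands next to C7, an atom that loses a bond.

B: What would one expect from the structures?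

A: The forecaster pictured a ring with cation-like character reaching to C9 and a departing fragment with carboxylate character. It reasoned that the trifluoromethyl group would pull on that ring by induction and raise the barrier. The hydroxymethyl group should be close to neutral toward the ring, and its hydroxyl could reach toward the negative charge on the departing fragment. The forecaster concluded that the hydroxymethyl member should have the lower barrier. It argued that the drive toward the benzene ring should dominate both members. It also guessed a size for the gap. Unless something else is named, an energy here is an electronic energy at ωB97M-V/def2-TZVP on geometries from B3LYP-D3(BJ)/def2-SVP in the gas phase, and a barrier is counted from the reactant at its lowest located minimum. On the order of the two members: the blind forecast that the hydroxymethyl member would have the lower barrier holds: the barrier in electronic energy above the reactant at its lowest located minimum at ωB97M-V/def2-TZVP//B3LYP-D3(BJ)/def2-SVP in the gas phase for the trifluoromethyl member, 20.1 kcal/mol, is higher than that for the hydroxymethyl member, 18.7 kcal/mol. For the size of the gap, the blind forecast of 2.0 kcal/mol for the gap by which the hydroxymethyl member would lie below the other, both barriers taken in electronic energy above the reactant at its lowest located minimum at ωB97M-V/def2-TZVP//B3LYP-D3(BJ)/def2-SVP in the gas phase, came out 0.6 kcal/mol too large, which counts as a hit.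

B: And from one member to the other?

A: In the calculation, the barrier in electronic energy above the reactant at its lowest located minimum at ωB97M-V/def2-TZVP//B3LYP-D3(BJ)/def2-SVP in the gas phase of the hydroxymethyl member lies 1.4 kcal/mol below that of the trifluoromethyl member.

B: Now the saddle points. Take C7-C5, the bond at the atom beside C9.

A: The optimised structures show C7-C5 measuring 1.77 Å at the transition state of the hydroxymethyl member and C7-C5 measuring 1.80 Å at the transition state of the trifluoromethyl member.

B: And C10-O3, the other bond that breaks?

A: The bond orders are of Wiberg's kind, in the IAO basis, at B3LYP-D3(BJ)/def2-SVP. The two members are about the same in the C10-O3 distance, the share of its change in bond order that C7-C5 has made and the share of its change in bond order that C10-O3 has made, all at the transition state.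

B: Within each member, how do the two bonds stand?

A: C10-O3 is further along than C7-C5 at the transition state of the hydroxymethyl member, and at the transition state of the trifluoromethyl member, C10-O3 is further along than C7-C5. On the place along the path, the transition state is early in both members.

B: Where does the step end?

A: The reaction energy in electronic energy between the separate, relaxed molecules of the two sides at ωB97M-V/def2-TZVP//B3LYP-D3(BJ)/def2-SVP in the gas phase for the hydroxymethyl member, -42.6 kcal/mol, is higher than that for the trifluoromethyl member, -44.8 kcal/mol.

B: And the barriers from the geometry calculation itself?

A: The barrier in electronic energy above the reactant at its lowest located minimum at B3LYP-D3(BJ)/def2-SVP in the gas phase for the trifluoromethyl member, 14.9 kcal/mol, and that for the hydroxymethyl member, 14.0 kcal/mol, are about the same.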